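The forecaster thought of a cycloaddition on seeing the two structures. It reasoned that the nitro group would act as a three-atom component across the triple bond, with both carbon-oxygen bonds forming in a single step.

I fix the atoms before anything else. Partner A is `COC(=O)[N+:2](=[O:4])[O-:5]`, which bears N2, O4 and O5, and partner B is `C[C:3]#[C:1]C`, which bears C1 and C3. N2 carries O4, O5 and the ester group. C3 and C1 are the two ends of the triple bond, and each carries a methyl group. O4-C3 forms. O5-C1 forms. C3-C1 drops to a double bond. O4-N2 drops to a single bond. The product ring has five atoms: N2, O4, C3, C1 and O5. I have my atoms. Three questions remain: how long, how high, how far along.

What would the two forming bonds look like? The forecaster reasoned that they should be almost equal in length. It argued that the alkyne would be the same at both ends and that the two oxygens would be nearly equivalent. It expected the ester group to make O4 and O5 faintly different, and it guessed slightly different lengths.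

How high should the step be? The forecaster thought the nitro oxygens would be tightly held in a delocalized, very stable arrangement. It reasoned that pulling them out into two single bonds to carbon would cost a great deal. It argued that the ester group would make the oxygens even less nucleophilic. It judged that the closed ring would be a weak heterocycle. It thought the two methyl groups would help only slightly. The forecaster concluded that the barrier would be high.

Where should the saddle point sit? The forecaster reasoned that a high barrier and a product of little stabilization should put the transition state in the middle of the path.

Now the calculation, and height comes first. Energies are given in electronic energy at ωB97M-V/def2-TZVP//B3LYP-D3(BJ)/def2-SVP in the gas phase, unless something else is named, and a barrier is counted from the separated molecules. Two barriers come out for this step. The calculation gives an 18.7 kcal/mol barrier in electronic energy above the separated molecules at B3LYP-D3(BJ)/def2-SVP in the gas phase. Its second figure is a 24.8 kcal/mol barrier in electronic energy above the separated molecules at ωB97M-V/def2-TZVP//B3LYP-D3(BJ)/def2-SVP in the gas phase. The blind forecast of 38.0 kcal/mol for the barrier in electronic energy above the separated molecules at ωB97M-V/def2-TZVP//B3LYP-D3(BJ)/def2-SVP in the gas phase was 13.2 kcal/mol too high. Then I look at the end of the path. The whole step comes to a -33.4 kcal/mol reaction energy in electronic energy between the separate, relaxed molecules of the two sides at ωB97M-V/def2-TZVP//B3LYP-D3(BJ)/def2-SVP in the gas phase.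

What goes into the height? I split the saddle point into the cost of deforming each partner and the attraction between them. The 17.9 kcal/mol of electronic energy to distort partner A, the 12.1 kcal/mol of electronic energy to distort partner B and the electronic interaction energy of -11.3 kcal/mol between them add up to the barrier of 18.7 kcal/mol in electronic energy above the separated molecules at B3LYP-D3(BJ)/def2-SVP in the gas phase. Which partner costs more to distort? The electronic distortion energy of partner B at B3LYP-D3(BJ)/def2-SVP in the gas phase, 12.1 kcal/mol, is smaller than that of partner A, 17.9 kcal/mol.

Next I ask which way charge moves. I start from the frontier orbitals of each partner. Partner A has the HOMO of partner A at -8.2 eV at B3LYP-D3(BJ)/def2-SVP and the LUMO of partner A at -2.8 eV at B3LYP-D3(BJ)/def2-SVP. Partner B has the HOMO of partner B at -6.8 eV at B3LYP-D3(BJ)/def2-SVP and the LUMO of partner B at 1.5 eV at B3LYP-D3(BJ)/def2-SVP. The gap from the HOMO of partner B to the LUMO of partner A at B3LYP-D3(BJ)/def2-SVP, 3.9 eV, is smaller than the gap from the HOMO of partner A to the LUMO of partner B at B3LYP-D3(BJ)/def2-SVP, 9.8 eV.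

Charge is the next thing to settle. By bond order is meant the Wiberg bond order in the IAO basis, by charge the IAO charge, at B3LYP-D3(BJ)/def2-SVP. Partner B has given up 0.21 e of charge at the transition state, and partner A has taken up 0.21 e of charge at the transition state. On the two alkyne carbons I set the start of the path beside the saddle point. At C3 I find C3 with a charge of -0.06 e at the reactant end of the path and C3 with a charge of 0.03 e at the transition state. At C1 I find C1 with a charge of -0.07 e at the reactant end of the path and C1 with a charge of 0.02 e at the transition state.

Now the two forming bonds, one at a time. The optimised structure has O4-C3 at 1.99 Å. The forecast of 2.05 Å for O4-C3 was 0.06 Å too long, which counts as a hit. The second bond closes the ring on the other oxygen. The saddle point has O5-C1 at 2.01 Å. The forecast of 2.08 Å for O5-C1 was 0.07 Å too long, which counts as a hit. The ring itself has O4-C3 at 1.40 Å at the product end of the path and O5-C1 at 1.40 Å.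

How far along is the saddle point, then? Bond orders answer that. The two new bonds show an O4-C3 bond order of 0.39 at the transition state and an O5-C1 bond order of 0.39. The other three ring bonds carry an O4-N2 bond order of 1.28, a C3-C1 bond order of 2.30 and an N2-O5 bond order of 1.27. On average the two forming bonds stand at 40% of their change in bond order. Along the path O4-C3 and O5-C1 change together, and the path has a single stage. The blind forecast that the transition state would be central does not hold: the saddle point is early.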